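The forecaster's first thought on seeing the structures was that nothing would help the carbon-hydrogen bond that has to go. The two molecules are `[CH3:1]CC1(C)N=N1` and `[NH:8]=[C:2]=O`, and the product is the primary amide `CC1(C[CH2:1][C:2]([NH2:8])=O)N=N1`. As drawn, C1 is the terminal carbon of an ethyl group. The diazirine ring is the only functional group of that molecule. Its ring carbon carries the ethyl group, with one methylene between it and C1. On the way to the amide the C1-H1 bond breaks. The C1-C2 bond forms, and the N8-H1 bond forms as well. The reacting atoms C1, C2, N8 and H1 make up a ring of four atoms at the transition state.

The forecaster reasoned that the diazirine could neither conjugate with C1 nor steady any charge that might build up there. It reasoned that the bond to be broken would therefore be a strong and nonpolar one. Breaking it while a carbon-carbon bond is made through a four-membered arrangement was expected to be very costly. The forecaster thought that the polarity of the other molecule would help somewhat, but it thought that the carbon end would have no polarization to answer it. The barrier was expected to be like that of a thermal four-centre hydrogen shift in an alkane.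

On the look of the transition state, the forecaster argued that the carbon-hydrogen bond would have to be stretched a long way before C1 could bond to C2. It reasoned that the new carbon-carbon bond would develop only once the hydrogen had largely gone over to nitrogen. The forecaster pictured a late transition state, with the carbon-carbon contact still long and the hydrogen already close to N8.

Now to the calculation, geometry ahead of energy. For naming, partner A is `[CH3:1]CC1(C)N=N1`, which bears C1 and H1, and partner B is `[NH:8]=[C:2]=O`, which bears C2 and N8. The optimised saddle point has a C1-C2 distance of 1.96 Å at the transition state, and the finished bond shows a C1-C2 distance of 1.53 Å at the product end of the path. The blind forecast of 2.15 Å for C1-C2 at the transition state was 0.19 Å too long. The hydrogen is the next thing to locate. It sits between carbon and nitrogen, with an N8-H1 distance of 1.35 Å and a C1-H1 distance of 1.35 Å. On the distance to nitrogen, the forecast of 1.30 Å for N8-H1 was 0.05 Å too short, which counts as a hit. The motion across the top is marked by a single imaginary frequency of 1819i cm-1. In that motion C1-H1 makes up 60% of the stretching of the three forming and breaking bonds in the imaginary mode, and N8-H1 makes up 39% of the stretching of the three forming and breaking bonds in the imaginary mode.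

How far has each bond come at this point? A word on definitions is needed here: by bond order is meant the Wiberg bond order in the IAO basis, by charge the IAO charge, at B3LYP-D3(BJ)/def2-SVP. For the bond being given up, C1-H1 stands at 63% of its change in bond order at the transition state. For the two bonds being made, C1-C2 stands at 45% of its change in bond order, and N8-H1 stands at 38% of its change in bond order. By this measure, the guess that the carbon-carbon bond would develop only once the hydrogen had largely gone over to nitrogen does not hold. Over the whole set, the three forming and breaking bonds have made 48% of their change in bond order on average. Regarding where the saddle point lies along the way, the blind forecast that the transition state would be late does not hold: the saddle point is central. The charges tell where the electrons sit. H1 goes from a charge of 0.13 e on H1 at the reactant end of the path to a charge of 0.32 e on H1 at the transition state. Between the molecules, partner A has given up 0.20 e of charge at the transition state.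

What does the climb cost? The conventions are these: the level is M06-2X/def2-TZVP//B3LYP-D3(BJ)/def2-SVP in the gas phase and the energies are given in electronic energy, unless something else is named; a barrier is counted from the separated molecules. The cost can be split into the bending of each molecule and what the two bent molecules feel of each other. In that split, the 33.3 kcal/mol of electronic energy to distort partner A, the 30.8 kcal/mol of electronic energy to distort partner B and the electronic interaction energy of 1.2 kcal/mol between them add up to the barrier of 65.3 kcal/mol in electronic energy above the separated molecules at B3LYP-D3(BJ)/def2-SVP in the gas phase. The energy refined on the same geometry yields a barrier in electronic energy above the separated molecules at M06-2X/def2-TZVP//B3LYP-D3(BJ)/def2-SVP in the gas phase that comes to 69.0 kcal/mol. The blind forecast of 62.0 kcal/mol for the barrier in electronic energy above the separated molecules at M06-2X/def2-TZVP//B3LYP-D3(BJ)/def2-SVP in the gas phase was 7.0 kcal/mol too low.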